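`C1CC1[N+:7](=[CH2:9])[O-:2].C[C:3]([N+](=O)[O-])=[CH2:8]>>C[C@@:3]1([N+](=O)[O-])[CH2:9][N:7](C2CC2)[O:2][CH2:8]1`

`CC[N+:7](=[CH2:9])[O-:2].C[C:3]([N+](=O)[O-])=[CH2:8]>>CC[N:7]1[CH2:9][C@:3](C)([N+](=O)[O-])[CH2:8][O:2]1`

The two reactions drawn here belong to one class: read from left to right, each is a 1,3-dipolar cycloaddition of a nitrone to an alkene.

The one change: N7 carries a cyclopropyl group in the cyclopropyl member and an ethyl group in the ethyl member, and every other atom is drawn alike, apart from the configuration at C3 in the products, which is arbitrary because each reaction gives both enantiomers. Each member starts from a nitrone: N7 has a formal positive charge and a double bond to the methylene carbon C9, and O2 sits on N7 with a formal negative charge. The partner is the same alkene in both members, with a methyl group and a nitro group on C3 and an unsubstituted methylene end at C8, the two carbons joined by a double bond. Two bonds form: C9-C3 and O2-C8. Neither reaction breaks a bond outright. C9-N7 drops to a single bond, and C3-C8 drops to a single bond. The changed group sits on N7, the middle atom of the nitrone, which takes on no new partner; its two neighbours in the nitrone, C9 and O2, are the atoms that each gain a bond. The products are isoxazolidines, five-membered rings running O2, N7, C9, C3, C8 and back to O2. C3 holds the methyl and nitro groups, and N7 keeps its cyclopropyl or ethyl group.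

Both members' barriers are counted from the separated molecules; all barriers here are electronic energies in the gas phase; each structure is the one optimised at B3LYP-D3(BJ)/def2-SVP, whatever the level of its energy; gaps of 1.0 kcal/mol or less are left uncalled. The members are compared by their exo transition states, and the endo ones are left out. At B3LYP-D3(BJ)/def2-SVP the calculation gives 4.0 kcal/mol for the cyclopropyl member and 2.8 kcal/mol for the ethyl member: the two lie 1.2 kcal/mol apart, and the ethyl member has the lower barrier. At B3LYP-D3(BJ)/def2-TZVP the barrier is 9.1 kcal/mol for the cyclopropyl member and 8.3 kcal/mol for the ethyl member; the gap, 0.8 kcal/mol, is too close to call. From B3LYP-D3(BJ)/def2-SVP to B3LYP-D3(BJ)/def2-TZVP the cyclopropyl member's barrier moves by +5.1 kcal/mol and the ethyl member's by +5.5 kcal/mol; with its sign, as the ethyl member's barrier less the cyclopropyl member's, the gap reads -1.2 kcal/mol and then -0.8 kcal/mol: a move of 0.4 kcal/mol. With 161 pairs of 208 reactions of this class counted, by size, the median move is 5.1 kcal/mol for a barrier and 0.4 kcal/mol for a gap, and eight gaps of ten move by 0.9 kcal/mol or less; of the 97 pairs whose gap is called at B3LYP-D3(BJ)/def2-SVP, the order at B3LYP-D3(BJ)/def2-TZVP is the same in 81, the reverse in 2 and too close to call in 14; this pair is one of those counted. Should a further pair of this class come up, carry the gap over from B3LYP-D3(BJ)/def2-SVP to B3LYP-D3(BJ)/def2-TZVP unchanged and allow 0.9 kcal/mol, which covers eight cases of ten; the barriers themselves move at least twice as far: 5.1 kcal/mol in the median against 0.4 kcal/mol; the 0.9 kcal/mol comes from the spread of the gaps' moves and says nothing of the error of either level. The gap of this pair moves by 0.4 kcal/mol, which lies within the 0.9 kcal/mol that covers eight cases of ten; the pair's order, called at B3LYP-D3(BJ)/def2-SVP, comes too close to call at B3LYP-D3(BJ)/def2-TZVP.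

How often such an estimate holds was counted on some computed cases of the class; for further cases it may hold less often.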